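`[BH3-:6][NH3+:9].C[C:1](CC1CCC1)=[O:4]`

Two bonds have to be made here, H9-O4 and H6-C1, and two have to be broken, H9-N9 and B6-H6, in the step drawn as `[BH3-:6][NH3+:9].C[C:1](CC1CCC1)=[O:4]>>[BH2:6][NH2:9].C[C@@H:1](CC1CCC1)[OH:4]`.

On the left, B6 and N9 are joined to each other in one molecule, with a formal negative charge on B6 and a formal positive charge on N9. H6 is one of the three hydrogens on B6, and H9 is one of the three hydrogens on N9. The other molecule carries the carbonyl group, with C1 as its carbon and O4 as its oxygen. C1 also bears a methyl group and a methylene group. That methylene group is attached to a ring of four carbons.

On the right, the former H6 stands on C1, the former H9 stands on O4, and C1-O4 drops to a single bond. B6 and N9 stay bonded to each other, each with two hydrogens and with no formal charge as drawn. The two new bonds lie at the two ends of one carbonyl group, H6-C1 on its carbon and H9-O4 on its oxygen. The two bonds that break lie on neighbouring atoms of the other molecule, B6-H6 on boron and H9-N9 on nitrogen. Each of the two hydrogens trades one bond for another. The methyl group and the ring take part in none of the bonds named.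

The step drawn here, read from left to right, is a transfer of two hydrogens from an amine borane to a carbonyl group.

The drawing leaves three questions open. Where along the path does the transition state lie? How high is it? Do the bonds change together or one after the other?

Answers to these call for energies and bond orders. Throughout this discussion, barriers are counted from the complex of the two partners; unless something else is named they are given in electronic energy, in the gas phase, at B3LYP-D3(BJ)/def2-SVP. Likewise, the bond orders are of Wiberg's kind, in the IAO basis and the charges are IAO charges.

The atoms to watch are H9, with its distances to N9 and O4, and H6, with its distances to B6 and C1. 1% into the stretch of the path in which the bonds change, the electronic energy at B3LYP-D3(BJ)/def2-SVP in the gas phase stands at 5.6 kcal/mol above the complex of the two partners; H9-O4 is 1.66 Å long (bond order 0.10), H6-C1 is 2.07 Å long (0.05), H9-N9 is 1.04 Å long (0.79), B6-H6 is 1.22 Å long (0.91).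

Where, then, is the transition state? The transition state lies at 34% of the stretch of the path in which the bonds change, and judged by how far the bond changes have come, the transition state is early.

How high does it stand? The calculation finds a 13.7 kcal/mol barrier in electronic energy above the complex of the two partners at B3LYP-D3(BJ)/def2-SVP in the gas phase. Right beside it stands a 17.7 kcal/mol barrier in electronic energy above the complex of the two partners at ωB97M-V/def2-TZVP//B3LYP-D3(BJ)/def2-SVP in the gas phase.

Now the timing, taken with the two bonds that form on the carbonyl group. Along the path H6-C1 and H9-O4 change together. In the calculation, H6-C1 reaches half of its change at 36% of the stretch of the path in which the bonds change, and H9-O4 reaches half of its change at 37% of that stretch. The two bonds that break have their own places on the path: B6-H6 reaches half of its change at 35% of that stretch, and H9-N9 reaches half of its change at 38% of that stretch. For H6, which leaves B6 for C1, B6-H6 and H6-C1 are about equally far along at the transition state.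

Beyond the transition state the same four bonds come up once more, and the question is where H9 and H6 now stand. 74% into the stretch of the path in which the bonds change, the electronic energy at B3LYP-D3(BJ)/def2-SVP in the gas phase stands at 4.7 kcal/mol below the complex of the two partners; H9-O4 is 0.97 Å long (bond order 0.79), H6-C1 is 1.11 Å long (0.84), H9-N9 is 1.87 Å long (0.09), B6-H6 is 1.79 Å long (0.10). At 74% of that stretch the path is not yet at its end: the energy there lies 8.6 kcal/mol above the minimum at the product end of the path. The calculation gives a -13.3 kcal/mol reaction energy in electronic energy between the minima at the two ends of the path at B3LYP-D3(BJ)/def2-SVP in the gas phase.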